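`Cc1ccc([C:6]#[N+:3][CH2-:2])cc1.C[N:9]=[CH2:8]`

Start with what is drawn. C6 carries a para-methylphenyl ring and is triple-bonded to N3, which bears the positive charge. N3 is joined to C2, a methylene end that bears the negative charge. In the other partner, C8 is a bare methylene end, double-bonded to N9, and N9 carries a methyl group. The reaction as drawn is `Cc1ccc([C:6]#[N+:3][CH2-:2])cc1.C[N:9]=[CH2:8]>>Cc1ccc([C:6]2=[N:3][CH2:2][N:9](C)[CH2:8]2)cc1`. As drawn, from left to right, this step is a 1,3-dipolar cycloaddition of a nitrile ylide to an imine. Two new bonds form, C6-C8 and C2-N9, while C6-N3 drops to a double bond and C8-N9 drops to a single bond. The product contains a five-membered ring.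

How high is the barrier to this step? One saddle point can be quoted in several ways, so which kind of energy is meant, and from which starting point is it counted? Unless something else is named, an energy here is an electronic energy at ωB97M-V/def2-TZVP on geometries from B3LYP-D3(BJ)/def2-SVP in the gas phase and a barrier is counted from the separated molecules. On that footing the calculation gives a 5.0 kcal/mol barrier at ωB97M-V/def2-TZVP//B3LYP-D3(BJ)/def2-SVP in the gas phase, in electronic energy, above the separated molecules.

What happens as we move along the kinds of energy? The next one brings a 6.4 kcal/mol barrier at ωB97M-V/def2-TZVP//B3LYP-D3(BJ)/def2-SVP in the gas phase, in electronic energy with zero-point energy, above the separated molecules. Enthalpy comes next, with a 5.9 kcal/mol barrier at ωB97M-V/def2-TZVP//B3LYP-D3(BJ)/def2-SVP in the gas phase, in enthalpy, above the separated molecules. The next kind is the one that a rate depends on: the gap between the transition state and the starting molecules at a given temperature and pressure. The harmonic treatment gives an 18.6 kcal/mol barrier at ωB97M-V/def2-TZVP//B3LYP-D3(BJ)/def2-SVP in the gas phase, in free energy (harmonic, 1 atm), above the separated molecules. Handling the low modes separately gives a 19.1 kcal/mol barrier at ωB97M-V/def2-TZVP//B3LYP-D3(BJ)/def2-SVP in the gas phase, in free energy (low modes after Grimme, 1 atm), above the separated molecules. A change of standard state brings a 16.7 kcal/mol barrier at ωB97M-V/def2-TZVP//B3LYP-D3(BJ)/def2-SVP in the gas phase, in free energy (harmonic, 1 M), above the separated molecules. With the low modes handled separately, the same change brings a 17.3 kcal/mol barrier at ωB97M-V/def2-TZVP//B3LYP-D3(BJ)/def2-SVP in the gas phase, in free energy (low modes after Grimme, 1 M), above the separated molecules.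

Up to here the zero has been the two separated molecules. The two partners also form a complex at the reactant end of the path. What does the climb look like from that minimum? The answer is a 10.1 kcal/mol barrier at ωB97M-V/def2-TZVP//B3LYP-D3(BJ)/def2-SVP in the gas phase, in electronic energy, above the complex of the two partners. The calculation also gives a 12.1 kcal/mol barrier at ωB97M-V/def2-TZVP//B3LYP-D3(BJ)/def2-SVP in the gas phase, in free energy (low modes after Grimme, 1 atm), above the complex of the two partners. Counted from the complex of the two partners the barrier in electronic energy at B3LYP-D3(BJ)/def2-SVP in the gas phase is 6.6 kcal/mol higher than counted from the separated molecules. Keep basis-set superposition in mind: with a double-zeta basis, partners that sit close use each other's basis functions, so the complex and the saddle point both come out a few kcal/mol too low relative to the separated molecules.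

Where does the step lead? The path runs to a -58.0 kcal/mol reaction energy at B3LYP-D3(BJ)/def2-SVP in the gas phase, in electronic energy, between the minima at the two ends of the path. The step has a -64.5 kcal/mol reaction energy at ωB97M-V/def2-TZVP//B3LYP-D3(BJ)/def2-SVP in the gas phase, in electronic energy, between the minima at the two ends of the path.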